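`CC(=O)[CH:4]=[N+:9]=[N-:8].c1cc(C[C:3]#[CH:5])co1`

Five atoms make up the ring of the reacting atoms at the saddle point, C4, N9, N8, C3 and C5, and a sceptic asks first where they come from: `CC(=O)[CH:4]=[N+:9]=[N-:8].c1cc(C[C:3]#[CH:5])co1>>CC(=O)[C@@H:4]1[N:9]=[N:8][C:3](Cc2ccoc2)=[CH:5]1`.

The step drawn here, read from left to right, is a 1,3-dipolar cycloaddition of a diazo compound to an alkyne.

What can the drawing settle by itself? On the left, C4 carries the carbonyl group and is bonded to N9, and N9 is bonded to N8. C3 and C5 are the two ends of a triple bond, and C3 carries the methylene link to the furan ring. On the right, C4-C5 and N8-C3 are new bonds, and these close the ring. C4-N9 drops to a single bond. C5-C3, a triple bond on the left, stands as a double bond in the product.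

Still open: what does the step cost, and how far does that figure depend on the level of theory? A figure needs a structure beneath it, so which structures are these? The saddle point and the minima on both sides were optimised at B3LYP-D3(BJ)/def2-SVP in the gas phase. The saddle point is s-trans: the oxygen of the carbonyl group on C4 lies on the side of its bond to C4 away from the double bond C4-N9. Every other level named from now on is a single point on those geometries.

Unless the sentence names something else, read every energy as electronic energy at B3LYP-D3(BJ)/def2-SVP in the gas phase and every barrier as measured from the separated molecules.

How high is the saddle point at the geometry's own level? The calculation finds a barrier that comes to 13.3 kcal/mol in electronic energy above the separated molecules at B3LYP-D3(BJ)/def2-SVP in the gas phase. And what separates the two ends of the step? Here the answer is a reaction energy of -48.6 kcal/mol in electronic energy between the separate, relaxed molecules of the two sides at B3LYP-D3(BJ)/def2-SVP in the gas phase.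

Does the barrier belong to the molecules, or in part to the level? The careful course is to alter one thing at a time, and the basis set comes up for inspection next. This change brings a barrier that comes to 11.4 kcal/mol in electronic energy above the separated molecules at B3LYP-D3(BJ)/6-31G(d)//B3LYP-D3(BJ)/def2-SVP in the gas phase. With B3LYP-D3(BJ)/def2-SVP as the reference, B3LYP-D3(BJ)/6-31G(d)//B3LYP-D3(BJ)/def2-SVP gives a barrier, counted from the separated molecules, that is 1.9 kcal/mol lower, in electronic energy in the gas phase. For the two ends, the same calculation has a reaction energy of -51.8 kcal/mol in electronic energy between the separate, relaxed molecules of the two sides at B3LYP-D3(BJ)/6-31G(d)//B3LYP-D3(BJ)/def2-SVP in the gas phase.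

What of a level that differs from the reference in both functional and basis set? The saddle point now stands at a barrier that comes to 14.9 kcal/mol in electronic energy above the separated molecules at PBE0-D3(BJ)/def2-TZVP//B3LYP-D3(BJ)/def2-SVP in the gas phase. With B3LYP-D3(BJ)/def2-SVP as the reference, PBE0-D3(BJ)/def2-TZVP//B3LYP-D3(BJ)/def2-SVP gives a barrier, counted from the separated molecules, that is 1.6 kcal/mol higher, in electronic energy in the gas phase. The two ends of the step then show a reaction energy of -53.2 kcal/mol in electronic energy between the separate, relaxed molecules of the two sides at PBE0-D3(BJ)/def2-TZVP//B3LYP-D3(BJ)/def2-SVP in the gas phase.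

And with the basis set of the reference kept and the functional exchanged? That calculation returns a barrier that comes to 16.3 kcal/mol in electronic energy above the separated molecules at ωB97X-D/def2-SVP//B3LYP-D3(BJ)/def2-SVP in the gas phase. With B3LYP-D3(BJ)/def2-SVP as the reference, ωB97X-D/def2-SVP//B3LYP-D3(BJ)/def2-SVP gives a barrier, counted from the separated molecules, that is 3.0 kcal/mol higher, in electronic energy in the gas phase. Its figure for the two ends is a reaction energy of -55.2 kcal/mol in electronic energy between the separate, relaxed molecules of the two sides at ωB97X-D/def2-SVP//B3LYP-D3(BJ)/def2-SVP in the gas phase.

One check remains: what happens when that same functional is paired with the triple-zeta basis set? The saddle point then carries a barrier that comes to 19.6 kcal/mol in electronic energy above the separated molecules at ωB97X-D/def2-TZVP//B3LYP-D3(BJ)/def2-SVP in the gas phase. With B3LYP-D3(BJ)/def2-SVP as the reference, ωB97X-D/def2-TZVP//B3LYP-D3(BJ)/def2-SVP gives a barrier, counted from the separated molecules, that is 6.3 kcal/mol higher, in electronic energy in the gas phase. Between the two ends lies a reaction energy of -49.5 kcal/mol in electronic energy between the separate, relaxed molecules of the two sides at ωB97X-D/def2-TZVP//B3LYP-D3(BJ)/def2-SVP in the gas phase.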